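Question: what does "the barrier" mean for the allyl transfer from `[CH2:6]=[CH:8][CH2:3][B:7](OC)OC` to `[CH2:2]=[O:1]`, and how high is it in each kind of energy?

Read the structures as drawn. B7 carries two methoxy groups and the allyl chain, attached through the methylene C3. C8 links C3 to the terminal methylene C6. The partner has only hydrogens on C2 beside O1. In the product `[CH2:3]=[CH:8][CH2:6][CH2:2][O:1][B:7](OC)OC`, C6-C2 forms and B7-O1 forms, while C3-B7 breaks. C8-C3 rises to a double bond, C6-C8 drops to a single bond, and O1-C2 drops to a single bond. At the transition state the reacting atoms form a ring of six atoms, in the boat shape.

The forecaster reasoned that the methoxy oxygens feed their lone pairs into the empty orbital on boron, so that the boron should bind the carbonyl oxygen only weakly. It reasoned that the unsubstituted carbonyl partner should make the transfer easier. The boat was expected to cost something beyond a chair. For the reaction energy, the forecaster argued that the new boron-oxygen bond should outweigh the carbon-boron bond it replaces, with the alkene expected merely to move.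

A convention comes before any energy: unless something else is named, an energy here is an electronic energy at ωB97M-V/def2-TZVP on geometries from B3LYP-D3(BJ)/def2-SVP in the gas phase, and a barrier is counted from the separated molecules. For this saddle point the calculation finds a 9.6 kcal/mol barrier in electronic energy above the separated molecules at ωB97M-V/def2-TZVP//B3LYP-D3(BJ)/def2-SVP in the gas phase. On the height of the climb, the blind forecast of 17.0 kcal/mol for the barrier in electronic energy above the separated molecules at ωB97M-V/def2-TZVP//B3LYP-D3(BJ)/def2-SVP in the gas phase was 7.4 kcal/mol too high. The energy of the whole step is a reaction energy of -49.2 kcal/mol in electronic energy between the separate, relaxed molecules of the two sides at ωB97M-V/def2-TZVP//B3LYP-D3(BJ)/def2-SVP in the gas phase. The blind forecast of -28.0 kcal/mol for the reaction energy in electronic energy between the separate, relaxed molecules of the two sides at ωB97M-V/def2-TZVP//B3LYP-D3(BJ)/def2-SVP in the gas phase was 21.2 kcal/mol too high.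

Now the same saddle point in the other kinds of energy. With vibrations included, going from electronic energy to electronic energy with zero-point energy at B3LYP-D3(BJ)/def2-SVP in the gas phase raises the barrier, counted from the separated molecules, by 2.5 kcal/mol. Next, going from electronic energy to enthalpy at B3LYP-D3(BJ)/def2-SVP in the gas phase moves the barrier, counted from the separated molecules, by 0.8 kcal/mol, which counts as about the same. The enthalpy figure is a 10.4 kcal/mol barrier in enthalpy above the separated molecules at ωB97M-V/def2-TZVP//B3LYP-D3(BJ)/def2-SVP in the gas phase. The free energy comes next: going from electronic energy to free energy (harmonic, 1 atm) at B3LYP-D3(BJ)/def2-SVP in the gas phase raises the barrier, counted from the separated molecules, by 16.2 kcal/mol. That leaves a 25.8 kcal/mol barrier in free energy (harmonic, 1 atm) above the separated molecules at ωB97M-V/def2-TZVP//B3LYP-D3(BJ)/def2-SVP in the gas phase.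

The treatment of low modes after Grimme places each vibration's entropy between that of a harmonic oscillator and that of a free rotor, closer to the rotor the softer the vibration, while zero-point energy and enthalpy stay harmonic. Treated this way, the step has a 24.9 kcal/mol barrier in free energy (low modes after Grimme, 1 atm) above the separated molecules at ωB97M-V/def2-TZVP//B3LYP-D3(BJ)/def2-SVP in the gas phase. Changing the standard state as well yields a 23.0 kcal/mol barrier in free energy (low modes after Grimme, 1 M) above the separated molecules at ωB97M-V/def2-TZVP//B3LYP-D3(BJ)/def2-SVP in the gas phase.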